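The question is how high the barrier of the step `C/[C:8](=[CH:9]/[CH:6]=[N:5]/C(F)(F)F)[O:2][SiH:3](C)C>>C[C:8](/[CH:9]=[CH:6]\[N:5](C(F)(F)F)[SiH:3](C)C)=[O:2]` stands and what its transition state looks like.

The forecaster pictured an intramolecular transfer of silicon through a cyclic transition state made of O2, C8, C9, C6, N5 and Si3. It reasoned that silicon should be comfortable in such a geometry because it could accept a fifth partial bond. The trifluoromethyl group on N5 should pull electron density from the nitrogen lone pair, and that should make N5 a weak nucleophile toward silicon. The forecaster expected this reluctance to push the barrier up. It thought that the methyl group on C8 and the emerging conjugation should help the carbon-oxygen bond take on ketone character and should offset some of that cost. The forecaster reasoned that the strong silicon-oxygen bond and the deactivated nitrogen should put the transition state near the middle of the path. It expected O2-Si3 to be stretched and N5-Si3 to remain longer than a normal single bond. It guessed one value for each of these two distances and one for the barrier.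

As drawn, from left to right, this step is a 1,5-shift of a silyl group from oxygen to nitrogen.

The drawn structures fix what has to change. In the reactant, Si3 is bonded to O2, C8 carries a double bond to C9, and C6 carries a double bond to N5. In the product, N5-Si3 forms and O2-Si3 breaks, while C8-O2 and C6-C9 rise to double bonds and N5-C6 and C9-C8 drop to single bonds.

The calculation locates a saddle point with a single imaginary frequency of 133i cm-1. The first distance to examine belongs to the bond that breaks. The optimised structure has O2-Si3 at 1.72 Å at the reactant end of the path and O2-Si3 at 1.87 Å at the transition state. The forecast of 1.95 Å for O2-Si3 was 0.08 Å too long, which counts as a hit. On the nitrogen side, the saddle point has N5-Si3 at 2.13 Å. The forecast of 2.15 Å for N5-Si3 was 0.02 Å too long, which counts as a hit. The path closes with N5-Si3 at 1.85 Å at the product end of the path. Next comes the motion across the saddle point. N5-Si3 makes up 75% of the stretching of the two forming and breaking bonds in the imaginary mode, and O2-Si3 makes up 25% of the stretching of the two forming and breaking bonds in the imaginary mode.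

How is the electron distribution arranged along the way? By bond order is meant the Wiberg bond order in the IAO basis, by charge the IAO charge, at B3LYP-D3(BJ)/def2-SVP. On the oxygen, the calculation sets O2 with a charge of -0.53 e at the reactant end of the path beside O2 with a charge of -0.48 e at the transition state. The nitrogen has N5 with a charge of -0.35 e at the reactant end of the path and N5 with a charge of -0.36 e at the transition state. The silicon between them has Si3 with a charge of 1.15 e at the reactant end of the path and Si3 with a charge of 1.09 e at the transition state.

How far have the bonds come at the saddle point? For the two bonds to silicon, the computed structure carries an N5-Si3 bond order of 0.42 and an O2-Si3 bond order of 0.49. Along the chain and at the oxygen stand a C6-C9 bond order of 1.36 and a C8-O2 bond order of 1.36. The two remaining bonds show an N5-C6 bond order of 1.48 and a C9-C8 bond order of 1.38. N5-Si3 has covered 56% of the way to its product bond order, and O2-Si3 has covered 32% of the way to its product bond order. On average the two forming and breaking bonds stand at 44% of their change in bond order. The blind forecast that the transition state would be central holds: the saddle point is central.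

The energy remains to be settled. Unless something else is named, an energy here is an electronic energy at ωB97M-V/def2-TZVP on geometries from B3LYP-D3(BJ)/def2-SVP in the gas phase, and a barrier is counted from the minimum at the reactant end of the path. The calculation assigns the step a 2.2 kcal/mol reaction energy in electronic energy between the minima at the two ends of the path at ωB97M-V/def2-TZVP//B3LYP-D3(BJ)/def2-SVP in the gas phase. For the climb to the saddle point, it gives an 8.5 kcal/mol barrier in electronic energy above the minimum at the reactant end of the path at ωB97M-V/def2-TZVP//B3LYP-D3(BJ)/def2-SVP in the gas phase. The blind forecast of 28.0 kcal/mol for the barrier in electronic energy above the minimum at the reactant end of the path at ωB97M-V/def2-TZVP//B3LYP-D3(BJ)/def2-SVP in the gas phase was 19.5 kcal/mol too high.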